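Start with what sits on the reacting atoms. In `C[CH:2]=[N+:4]=[N-:8]` the carbon C2 carries a methyl group and a hydrogen and is joined to N4, which is drawn with a positive charge; the end nitrogen N8 is drawn with a negative one. In `CC[C:1](C)=[CH2:6]` the alkene carbon C1 bears both a methyl and an ethyl group, while C6 is a plain methylene end.

The product `CC[C@@:1]1(C)[N:8]=[N:4][C@@H:2](C)[CH2:6]1` is a ring of five atoms. To get there, C2-C6 forms and N8-C1 forms, so the substituted alkene carbon ends up on nitrogen and the methylene end on carbon. C2-N4 drops to a single bond, and so does C6-C1. In the drawn product N4 and N8 share a double bond and the formal charges are gone. At the saddle point the reacting atoms form a ring of five atoms.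

How high is the climb to that saddle point? And from where is it counted, given that two molecules have to meet? The answer needs a convention: energies are given in electronic energy at ωB97M-V/def2-TZVP//B3LYP-D3(BJ)/def2-SVP in the gas phase, unless something else is named, and a barrier is counted from the separated molecules.

For this saddle point the calculation finds a barrier in electronic energy above the separated molecules at ωB97M-V/def2-TZVP//B3LYP-D3(BJ)/def2-SVP in the gas phase that comes to 15.7 kcal/mol.

What does the same saddle point cost from the other starting point? Counted that way, one obtains a barrier in electronic energy above the complex of the two partners at ωB97M-V/def2-TZVP//B3LYP-D3(BJ)/def2-SVP in the gas phase that comes to 18.6 kcal/mol.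

How far apart do the two zeros lie at the level that supplied the geometries? There, counted from the complex of the two partners the barrier in electronic energy at B3LYP-D3(BJ)/def2-SVP in the gas phase is 4.5 kcal/mol higher than counted from the separated molecules. One caution: in a basis of this size each partner borrows the other's basis functions once the two are close, which lowers the complex and the transition state by a few kcal/mol against the separated molecules (basis-set superposition).

Next comes the method. What do other levels give on the same structures? Side by side, keeping the structures of the saddle point and of the minima on both sides as B3LYP-D3(BJ)/def2-SVP gave them, the barrier in electronic energy above the separated molecules in the gas phase is 12.0 kcal/mol at B3LYP-D3(BJ)/def2-SVP, 14.4 kcal/mol at B3LYP-D3(BJ)/def2-TZVP, 14.7 kcal/mol at M06-2X/6-311+G(d,p), 13.5 kcal/mol at PBE0-D3(BJ)/def2-TZVP and 15.7 kcal/mol at ωB97M-V/def2-TZVP.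

Each of these can also be stated as a step away from the geometry's own level. With the same functional, going from B3LYP-D3(BJ)/def2-SVP to B3LYP-D3(BJ)/def2-TZVP//B3LYP-D3(BJ)/def2-SVP, in electronic energy in the gas phase, raises the barrier, counted from the separated molecules, by 2.4 kcal/mol. For a second functional, going from B3LYP-D3(BJ)/def2-SVP to PBE0-D3(BJ)/def2-TZVP//B3LYP-D3(BJ)/def2-SVP, in electronic energy in the gas phase, raises the barrier, counted from the separated molecules, by 1.5 kcal/mol. For a third, going from B3LYP-D3(BJ)/def2-SVP to M06-2X/6-311+G(d,p)//B3LYP-D3(BJ)/def2-SVP, in electronic energy in the gas phase, raises the barrier, counted from the separated molecules, by 2.8 kcal/mol.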